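The question is which bonds change in the step drawn below, in what sequence they change, and how high the barrier is. In `C[N:7]=[C:4]=NC1CCC1` the central carbon C4 carries two double bonds, one to N7, which bears a methyl group, and one to a second nitrogen. That second nitrogen bears a ring of four carbon atoms. In `[O:2]=[CH:3][OH:9]` C3 carries one hydrogen and two oxygens: O2, joined by a double bond, and O9, joined by a single bond and bearing H9. With labels on the reacting atoms, the step is drawn as `C[N:7]=[C:4]=NC1CCC1.[O:2]=[CH:3][OH:9]>>C[NH:7]/[C:4](=N/C1CCC1)[O:2][CH:3]=[O:9]`. The step drawn here, read from left to right, is an addition of a carboxylic acid to a carbodiimide over a ring of six, giving the O-acylisourea.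

The drawing asks for two new bonds, N7-H9 and C4-O2, and for the loss of O9-H9. As drawn, N7-C4 drops to a single bond, O2-C3 drops to a single bond and C3-O9 rises to a double bond. So H9 passes from O9 to N7, and O2 ends up joined to both C3 and C4 by single bonds. The second nitrogen keeps its double bond to C4. What stays open is where the transition state lies, how high it stands and in what sequence the bonds change.

The charges are IAO charges and the bond orders are of Wiberg's kind, in the IAO basis. The setting, unless another is named: electronic energy, B3LYP-D3(BJ)/def2-SVP, the gas phase, with a barrier measured from the complex of the two partners.

The bonds to look at on the way are N7-H9, O9-H9 and C4-O2. The point at 25% of the stretch of the path in which the bonds change has an electronic energy at B3LYP-D3(BJ)/def2-SVP in the gas phase of 10.2 kcal/mol above the complex of the two partners, with 1.46 Å for N7-H9 (bond order 0.27), 2.28 Å for C4-O2 (0.08), 1.05 Å for O9-H9 (0.59).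

Where does the transition state lie? The transition state comes at 41% of the stretch of the path in which the bonds change. How high is it? The calculation finds a barrier of 14.6 kcal/mol in electronic energy above the complex of the two partners at B3LYP-D3(BJ)/def2-SVP in the gas phase. Beside that stands a barrier of 16.6 kcal/mol in electronic energy above the complex of the two partners at ωB97M-V/def2-TZVP//B3LYP-D3(BJ)/def2-SVP in the gas phase.

How far have the bonds come there? Early or late is judged here by the bond orders: on average the three forming and breaking bonds have come 52% of their way at the transition state (early under 40%, late over 60%), which makes it central; the place on the way, in per cent of the stretch, is a second measure. Which of the two new bonds has come further at the transition state? At the transition state, N7-H9 is further along than C4-O2.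

Do the bonds change together or one after the other? Along the path O9-H9 and N7-H9 change together, and along the path N7-H9 changes before C4-O2. Along the path the bonds change in one stage. For the two new bonds, N7-H9 reaches half of its change at 34% of the stretch of the path in which the bonds change, and C4-O2 reaches half of its change at 65% of that stretch.

Then the bond to look at is C4-O2, which joins the two reactants. The point at 77% of the stretch of the path in which the bonds change has an electronic energy at B3LYP-D3(BJ)/def2-SVP in the gas phase of 9.0 kcal/mol above the complex of the two partners, with 1.03 Å for N7-H9 (bond order 0.77), 1.73 Å for C4-O2 (0.57), 1.68 Å for O9-H9 (0.11).

At 77% of that stretch the path is not yet at its end: the energy there lies 11.2 kcal/mol above the minimum at the product end of the path. The step has a reaction energy that comes to -2.2 kcal/mol in electronic energy between the minima at the two ends of the path at B3LYP-D3(BJ)/def2-SVP in the gas phase.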